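Faced with `c1c(c(ccc1)N)NC1=CC([C@@H](C(OCC)=O)[C@@H:3](C1)C)=O.O=C1[N:1](C(=O)c2ccccc21)[O:9]>>C(C)OC(=O)[C@@H]1C(=O)C=C(Nc2ccccc2N)C[C:3]1C.[N:1]1([OH:9])C(c2c(C1=O)cccc2)=O`, the forecaster thought of the phthalimide oxyl as an electrophilic oxygen-centred radical. This is a hydrogen atom transfer to the phthalimide N-oxyl radical. The forecaster was shown the structures, the changing bonds, the method and the questions, but no number.

Now read the drawing with me. The substrate holds a six-membered ring. On that ring C3 carries a methyl group and H3, while the phthalimide oxyl brings O9 on N1. What changes between the two sides? C3-H3 breaks and H3-O9 forms, and in the products C3 is a carbon radical.

What would the forecaster make of C3? The forecaster reasoned that the new radical would be an ordinary tertiary alkyl radical. It reasoned that the methylene group and the ester-bearing carbon would cut C3 off from the enaminone pi system, so conjugation should give no help. The forecaster thought the new oxygen-hydrogen bond would be weaker than a tertiary carbon-hydrogen bond, so the step should be endothermic.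

And the neighbours of C3? The forecaster argued that the ester group and the ring ketone would withdraw electron density from C3. That should be a polar mismatch with an electrophilic radical, and it should raise the barrier. The forecaster assumed that the two partners would lose some of their contact on reaching the C3 site. It reasoned that a tighter transition state would add to the barrier in free energy.

How would the bonds look at the transition state? From the endothermic step the forecaster inferred a somewhat late transition state, with H3 slightly past the centre.

How high is the climb, then? Barriers are counted from the partners' complex, as gas-phase free energy (1 atm, 298 K, low modes treated after Grimme). Energies and coordinates stem from OrbMol v2, a neural network potential. The potential aims to copy ωB97M-V/def2-TZVPD. Each electronic energy holds a correction from a small network trained on similar steps at the potential's target DFT level. For this step you get a barrier that comes to 18.9 kcal/mol, and the blind guess of 17.0 kcal/mol for the barrier proved 1.9 kcal/mol too low. For the whole step there is an energy of reaction of 11.3 kcal/mol between the minima at either end, the products staying together as one complex. Just one starting arrangement and conformer of the partners was followed.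

Now to the bonds, and you can take the carbon side to begin with. The calculation finds C3-H3 measuring 1.09 Å at the path's reactant end and C3-H3 measuring 1.30 Å in the transition structure. The guess of 1.31 Å for C3-H3 came out 0.01 Å too long. N1-O9 is worth a look too, with N1-O9 measuring 1.25 Å at the path's start, N1-O9 measuring 1.32 Å at the saddle and N1-O9 measuring 1.37 Å at the product end of the path. And the oxygen side? The optimised structures have H3-O9 at 0.98 Å at the end of the path and H3-O9 measuring 1.24 Å in the transition state. The guess of 1.21 Å for H3-O9 turned out 0.03 Å too short. Thermal terms stem from the potential without the correction.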